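`O=[S:10]1(=O)[CH2:9][CH:4]=[CH:2][C:1](c2ccc(Cl)cc2)=[CH:5][CH2:6]1>>O=[S:10]=O.Clc1ccc(/[C:1](=[CH:2]/[CH:4]=[CH2:9])[CH:5]=[CH2:6])cc1`

`O=[S:10]1(=O)[CH2:9][CH:4]=[CH:2][C:1](C2CC2)=[CH:5][CH2:6]1>>O=[S:10]=O.C1CC1/[C:1](=[CH:2]/[CH:4]=[CH2:9])[CH:5]=[CH2:6]`

The two reactions shown share their class: either one, taken from left to right as drawn, is a cheletropic loss of sulfur dioxide from a 2,7-dihydrothiepine 1,1-dioxide to a hexa-1,3,5-triene whose middle double bond is cis along the chain.

The single change between the two structures is the group on C1: a 4-chlorophenyl group in the 4-chlorophenyl member, a cyclopropyl group in the cyclopropyl member. The rest of this account of the drawing applies to both reactions. The left-hand side of each is one molecule, a seven-membered ring of six carbon atoms and one sulfur atom, and that sulfur atom bears two oxygen atoms. Within this ring, S10 is bonded to C9 and C6, and the double bonds are C4-C2 and C1-C5. The right-hand side holds two molecules, sulfur dioxide and an open-chain triene. The bonds C9-S10 and C6-S10 break, so the ring is gone and S10 stands with its two oxygen atoms as sulfur dioxide. C9-C4, C2-C1 and C5-C6 each rise to a double bond, and C4-C2 and C1-C5 each drop to a single bond. The group is attached to C1 on both sides, and C1 is itself an atom whose bonds change, as the shared atom of C2-C1 and C1-C5. On the left-hand side, C1 is a ring carbon double-bonded to C5; on the right-hand side, it is a carbon of the middle double bond of the chain, double-bonded to C2. C1 has no bond to sulfur on the left-hand side: C5 lies between C1 and C6, and C2 and C4 lie between C1 and C9.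

What is compared throughout is the electronic reaction energy at B3LYP-D3(BJ)/def2-SVP; right-hand side less left-hand side, taken between the separate, relaxed molecules of the two sides: that is either member's reaction energy; lower means further towards the negative; at 1.0 kcal/mol or less apart, two reaction energies are too close to call; in the solvent model no structure is relaxed again: reactants and products stand as optimised in the gas phase. In the gas phase the 4-chlorophenyl member shows a reaction energy of 13.7 kcal/mol, the cyclopropyl member one of 12.5 kcal/mol: a difference of 1.2 kcal/mol, and the cyclopropyl member lies lower. In a conductor-like polarizable continuum model of toluene the reaction energy of the 4-chlorophenyl member is 15.4 kcal/mol and that of the cyclopropyl member 14.2 kcal/mol; the two differ by 1.2 kcal/mol, with the cyclopropyl member the lower. The difference, the cyclopropyl member's reaction energy less the 4-chlorophenyl member's, is what a formal exchange would cost or give: the cyclopropyl member's reaction forwards together with the 4-chlorophenyl member's backwards. From the gas phase to the conductor-like model of toluene, +1.7 kcal/mol is the shift of the 4-chlorophenyl member's reaction energy and +1.7 kcal/mol that of the cyclopropyl member's: the difference stays at -1.2 kcal/mol, the same to the tenth. For 128 pairs from 92 reactions of the class, this change of medium shifts a reaction energy by 1.6 kcal/mol and the difference within a pair by 0.2 kcal/mol, median sizes; in eight pairs out of ten the difference changes by at most 0.4 kcal/mol; a lower member can be named in the gas phase in 82 pairs: in the conductor-like model of toluene the same member is lower in 75, the other in none, and the call is too close in 7; this pair is part of that count. Looking ahead to the next pair of this class, the difference in the conductor-like model of toluene can be put equal to the one in the gas phase, a rule that is off by 0.4 kcal/mol or less eight times out of ten; the ranking is kept in 75 of 82 ranked pairs; one reaction energy alone shifts by 1.6 kcal/mol in the median, at least double the 0.2 kcal/mol of a difference; agreement between the two settings is counted; the accuracy of the continuum model is a separate matter. In this pair the difference is the same to the tenth at both settings, within the rule's 0.4 kcal/mol; the cyclopropyl member stays the lower member, in the gas phase and in the conductor-like model of toluene.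

How often such an estimate holds was counted on some computed cases of the class; for further cases it may hold less often.

On the same geometries the more reliable ωB97M-V/def2-TZVP gives gas-phase reaction energies of +21.5 kcal/mol for the 4-chlorophenyl member and +20.8 kcal/mol for the cyclopropyl member.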